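Question: for the cycloaddition `C/[CH:1]=[CH:8]/[CH:2]=[CH2:7].O=C1C=C(Cl)C(=O)[CH:5]=[CH:6]1>>C[C@@H:1]1[CH:8]=[CH:2][CH2:7][C@@H:5]2C(=O)C(Cl)=CC(=O)[C@H:6]12`, how high is the barrier at the level of the geometry, and what does each further level give for it and for the reaction energy?

Two bonds have to be made, C7-C5 and C1-C6, and none has to be broken outright. The diene `[CH2:7]=[CH:2]/[CH:8]=[CH:1]/C` offers its two ends: C7 is the methylene end, and C1 is the end that bears the methyl group. The quinone `O=C1[CH:6]=[CH:5]C(=O)C(Cl)=C1` has two ring double bonds; the one that carries chlorine stays as drawn, and the unsubstituted one, C5-C6, reacts. Within the diene, C7-C2 drops to a single bond and C8-C1 drops to a single bond, while C2-C8 rises to a double bond. In the quinone, C5-C6 drops to a single bond. The product `C[C@@H]1C=CC[C@@H]2C(=O)C(Cl)=CC(=O)[C@H]12` holds a new six-membered carbon ring joined to the old one along that bond. At the saddle point the reacting atoms form a ring of six, and its shape is endo.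

How high is the climb to that saddle point, and how does the answer depend on the level chosen? A convention comes before any energy: what follows is electronic energy at B3LYP-D3(BJ)/def2-SVP in the gas phase wherever nothing else is named, with each barrier counted from the separated molecules. With the geometries optimised there, the calculation finds a barrier in electronic energy above the separated molecules at B3LYP-D3(BJ)/def2-SVP in the gas phase that comes to 3.9 kcal/mol. For the product side it yields a reaction energy in electronic energy between the separate, relaxed molecules of the two sides at B3LYP-D3(BJ)/def2-SVP in the gas phase that comes to -40.3 kcal/mol.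

The remaining levels are single points, taken one name at a time. Next stands a barrier in electronic energy above the separated molecules at PBE0-D3(BJ)/def2-SVP//B3LYP-D3(BJ)/def2-SVP in the gas phase that comes to 1.3 kcal/mol. Set against the starting level, in electronic energy in the gas phase, the change from B3LYP-D3(BJ)/def2-SVP to PBE0-D3(BJ)/def2-SVP//B3LYP-D3(BJ)/def2-SVP lowers the barrier, counted from the separated molecules, by 2.6 kcal/mol. The product side comes with a reaction energy in electronic energy between the separate, relaxed molecules of the two sides at PBE0-D3(BJ)/def2-SVP//B3LYP-D3(BJ)/def2-SVP in the gas phase that comes to -50.6 kcal/mol.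

What of the third level? It returns a barrier in electronic energy above the separated molecules at M06-2X/def2-TZVP//B3LYP-D3(BJ)/def2-SVP in the gas phase that comes to 10.2 kcal/mol. As for the difference, in electronic energy in the gas phase, the change from B3LYP-D3(BJ)/def2-SVP to M06-2X/def2-TZVP//B3LYP-D3(BJ)/def2-SVP raises the barrier, counted from the separated molecules, by 6.3 kcal/mol. Alongside it stands a reaction energy in electronic energy between the separate, relaxed molecules of the two sides at M06-2X/def2-TZVP//B3LYP-D3(BJ)/def2-SVP in the gas phase that comes to -39.7 kcal/mol.

The fourth level supplies a barrier in electronic energy above the separated molecules at ωB97X-D/6-311+G(d,p)//B3LYP-D3(BJ)/def2-SVP in the gas phase that comes to 9.7 kcal/mol. Its companion value is a reaction energy in electronic energy between the separate, relaxed molecules of the two sides at ωB97X-D/6-311+G(d,p)//B3LYP-D3(BJ)/def2-SVP in the gas phase that comes to -44.1 kcal/mol. For the barrier, in electronic energy in the gas phase, the change from B3LYP-D3(BJ)/def2-SVP to ωB97X-D/6-311+G(d,p)//B3LYP-D3(BJ)/def2-SVP raises the barrier, counted from the separated molecules, by 5.8 kcal/mol.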